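The dichlorophenyl ring, the triazole ring it carries, and the methylthio and hydroxypropyl arms on that triazole keep every one of their bonds on both sides of this step, and the same holds for the carbene ring and its aryl wings. Only the atoms around the metal have work to do. The step is drawn here: `[Pd:4](<-[C:6]1N(C=CN1c1c(cc(cc1C)C)C)c1c(cc(cc1C)C)C)([Br:2])[CH2:1][CH2:3]c1cc(cc(Cl)c1Cl)-n1c(SC)nnc1CCCO>>[PdH:4]<-1([Br:2])(<-[C:6]2N(C=CN2c2c(C)cc(C)cc2C)c2c(cc(C)cc2C)C)<-[CH:3](=[CH2:1]1)c1cc(-n2c(nnc2CCCO)SC)cc(Cl)c1Cl`. What happens here is the loss of a beta hydrogen from a palladium alkyl to the metal. In the starting complex Pd4 carries a dimesityl imidazolylidene carbene and bromide. Structures and energies stem from OrbMol v2, a neural network potential. The remaining group on the metal in the left-hand drawing is the alkyl chain, which runs from Pd4 through C1 to C3, and C3 bears the aryl ring and H3. In the drawing Pd4-H3 forms while C3-H3 breaks; C3 joins Pd4 as part of the bound alkene. The right-hand drawing puts the bromide, the carbene, H3 and the unit C1-C3 on the metal. An arrow in the drawing shows a ligand atom that lends electrons to the metal, and neighbouring carbons with arrows are held side-on as one unit. The drawing leaves some matters open. Does H3 already feel the metal before the step begins? At the start H3 and C3 are held by Pd4 in an agostic contact, which the drawing does not show. Which groups face each other around Pd4 on the two sides? On Pd4, C1 lies opposite C6 at the start and the former H3 opposite Br2 at the end, and no rearranged form was calculated. This is one step of the cycle, from a complex treated as formed. With the frame set, the three points can be read in turn, beginning with the atoms that move. How far does H3 travel from C3? In the starting form C3-H3 is 1.22 Å, at the top of the barrier 1.62 Å. And how far does it stand from Pd4? Pd4-H3 is 1.56 Å at the top of the barrier and 1.53 Å in the final form. Does C3 stay within reach of the metal while H3 leaves it? Pd4-C3 is 2.27 Å in the starting form and 2.23 Å at the top of the barrier. What happens to the link between C1 and C3, and to the tie from C1 to Pd4? C1-C3 passes from 1.48 Å through 1.41 Å at the top of the barrier to 1.36 Å. In the starting form Pd4-C1 is 2.01 Å, at the top of the barrier 2.11 Å, in the final form 2.25 Å. What of the two ligands that stay on the metal? In the starting form Pd4-Br2 is 2.45 Å, at the top of the barrier 2.50 Å, in the final form 2.55 Å. Pd4-C6 is 2.09 Å in the starting form, 2.05 Å at the top of the barrier and 1.99 Å in the final form. OrbMol v2 approximates ωB97M-V/def2-TZVPD; a small network taught at that level on like steps corrected the electronic energies. What, then, does the whole step cost? Energies are gas-phase electronic energy, measured from the starting minimum. The forward direction takes a climb of 1.4 kcal/mol to the saddle point. The barrier comes from one starting conformer. Counted from the start, the final form is 3.2 kcal/mol lower. In one direction, forward or back, the barrier lies near the method's error. Zero-point energy is missing from the electronic energies, while a hydrogen moves in this step.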